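In `O=[C:9]1CC[N:2]1[CH3:1]>>O=[C:9]1CC[NH+:2]1[CH2-:1]` two bonds change as drawn: N2-H1 forms and C1-H1 breaks. Which other reactions change the same bonds, and what do their barriers say about this one before its own number is on hand?

What does the reactant look like? In `O=[C:9]1CC[N:2]1[CH3:1]` the nitrogen N2 belongs to a four-membered ring, where it is bonded to the carbonyl carbon C9 and to a ring methylene. Outside the ring it carries the methyl carbon C1, and H1 is one of the hydrogens on C1.

Where does the hydrogen go? It moves from C1 to the neighbouring atom N2. The product `O=[C:9]1CC[NH+:2]1[CH2-:1]` is drawn with a positive formal charge on N2, which now has four bonds, and a negative formal charge on C1, which keeps two hydrogens. The four-membered ring and its carbonyl group are drawn as they were.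

Which atoms take part at the saddle point? C1, N2 and H1 are the reacting atoms, and they form a ring of three atoms at the transition state.

How high is the climb? For the energies that come now, barriers are counted from the minimum at the reactant end of the path; unless something else is named they are given in electronic energy, in the gas phase, at ωB97M-V/def2-TZVP//B3LYP-D3(BJ)/def2-SVP. The hydrogen shift of this molecule has a 95.3 kcal/mol barrier in electronic energy above the minimum at the reactant end of the path at ωB97M-V/def2-TZVP//B3LYP-D3(BJ)/def2-SVP in the gas phase.

And where does the path end? The product with its two formal charges comes with a reaction energy of 77.5 kcal/mol in electronic energy between the minima at the two ends of the path at ωB97M-V/def2-TZVP//B3LYP-D3(BJ)/def2-SVP in the gas phase. As for the place of the saddle point along the way, this is a late transition state.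

Now to the opening question: by what is a reaction counted as kin to this one, and how many of them were looked at?

The members of the class share this much: N2-H1 forms, C1-H1 breaks, and N2-C9 changes its bond order, from one reactant molecule, in the data set of Grambow, Pattanaik and Green, computed anew at B3LYP-D3(BJ)/def2-SVP. Nothing else is shared by rule. The numbers of the class are counted over 52 of the reactions of this class from the data set of Grambow, Pattanaik and Green that we have computed anew, drawn by lot, each with a path of our own that joins its two ends.

What do these barriers look like? Their middle is a median barrier of the class of 75.6 kcal/mol in electronic energy above the minimum at the reactant end of the path. The spread around it is marked by a 10th-percentile barrier of the class of 64.9 kcal/mol and a 90th-percentile barrier of the class of 88.3 kcal/mol.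

What does the card say for the present case when this case is kept out of the count? In the comparison with the computed barrier, the class card's estimate of 75.3 kcal/mol for the barrier in electronic energy above the minimum at the reactant end of the path at ωB97M-V/def2-TZVP//B3LYP-D3(BJ)/def2-SVP in the gas phase, made without this reaction, came out 20.0 kcal/mol too low.

How good is such an estimate over the reactions counted? The test yields a mean absolute error of 8.9 kcal/mol for the card's own estimate of the barrier in electronic energy (the median of the other members), each member left out in turn.

Can the geometry of the saddle point be estimated in the same way? For the forming bond the card has a median N2-H1 length of 1.18 Å at the transition states of the class. For the breaking bond it spans a 10th-percentile C1-H1 length of 1.35 Å and a 90th-percentile C1-H1 length of 1.57 Å.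

What follows for N2-H1 here? For this bond, the class card's estimate of 1.18 Å for N2-H1 at the transition state, made without this reaction, came out 0.11 Å too long. For the other bond, the class card's estimate of 1.39 Å for C1-H1 at the transition state, made without this reaction, came out 0.20 Å too short.

What does the optimised saddle point of this reaction have itself? It has lengths of 1.07 Å for N2-H1 and 1.59 Å for C1-H1 at the transition state.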